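I begin with what the forecaster had. It saw the structures, the bonds that change, the level, the medium and the question. It saw no number of the calculation. I start from the same drawing.

I write the step down: `CC(C)(C)[C:7]([CH:3]=[CH2:9])=[CH2:4].N#C[C:5]#[CH:2]>>CC(C)(C)[C:7]1=[CH:3][CH2:9][CH:2]=[C:5](C#N)[CH2:4]1`. As drawn, from left to right, this step is a Diels-Alder reaction with an alkyne as the dienophile. Partner A is `[CH2:9]=[CH:3][C:7](=[CH2:4])C(C)(C)C`, which bears C3, C4, C7 and C9, and partner B is `[CH:2]#[C:5]C#N`, which bears C2 and C5.

I read the drawing atom by atom. C4, C7, C3 and C9 make the four-carbon chain of partner A. The tert-butyl group sits on C7. The cyano group sits on C5. C9-C2 forms, and C4-C5 forms. A ring of six carbons closes. C3-C7 rises to a double bond. C9-C3 and C7-C4 drop to single bonds. C2-C5 ends as the second double bond of the ring.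

Now I follow the forecaster's reasoning. It reasoned that the alkyl group would make the diene somewhat richer in electrons and that the cyano group would make the alkyne strongly poor in electrons. That pairing should let the step run with reasonable ease. The forecaster judged that the alkyl group would push density toward C4 and that the cyano group would make C2 the more electrophilic end. The forecaster reasoned that joining C4 to C5 and C9 to C2 would be the poorer electronic match. It also expected the tert-butyl group to come near the cyano group as C4 approached C5. The forecaster concluded that both factors would push the barrier somewhat above that of the other pairing. The C9-C2 bond should be the more developed one, since it would join the unsubstituted end to the electrophilic alkyne carbon. C4-C5 should be the less developed one for both of those reasons. The forecaster reasoned that a strongly exothermic step should place the transition state early. The forecaster guessed one figure for the barrier and one for each forming bond.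

I turn to the calculation, and I take the geometry before anything else. I check the saddle point. It carries a single imaginary frequency of 441i cm-1. The path runs in one stage.

I measure one new bond. The optimised structure has C9-C2 at 2.14 Å at the transition state. The forecast of 2.20 Å for C9-C2 proved 0.06 Å too long, which counts as a hit.

I measure the other new bond, and the same structure has C4-C5 at 2.49 Å. The forecast of 2.35 Å for C4-C5 proved 0.14 Å too short, which counts as a hit.

For scale, the product end of the path has C9-C2 at 1.49 Å at the product end of the path and C4-C5 at 1.51 Å.

How far have the bonds come? I fix the terms: charges are IAO charges and bond orders are Wiberg bond orders in the IAO basis, at B3LYP-D3(BJ)/def2-SVP. The two new bonds show C9-C2 with a bond order of 0.37 at the transition state and C4-C5 with a bond order of 0.20. Along partner A I read C3-C7 with a bond order of 1.27, C9-C3 with a bond order of 1.54 and C7-C4 with a bond order of 1.61. The alkyne carbons of partner B show C2-C5 with a bond order of 2.39. C9-C2 is further along than C4-C5 at the transition state, with a synchronicity of 0.72 at the transition state. C9-C2 stands at 35% of its change in bond order at the transition state, and C4-C5 stands at 20% of its change in bond order. The two forming bonds have made 27% of their change in bond order on average. The blind forecast that the transition state would be early holds: the transition state is early.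

Now I need energies. Unless the sentence names something else, read every energy as electronic energy at ωB97M-V/def2-TZVP on geometries from B3LYP-D3(BJ)/def2-SVP in the gas phase and every barrier as measured from the separated molecules.

I begin with the frontier orbitals. Partner A has the HOMO of partner A at -6.4 eV at B3LYP-D3(BJ)/def2-SVP. Partner B has the LUMO of partner B at -1.7 eV at B3LYP-D3(BJ)/def2-SVP. The gap from the HOMO of partner A to the LUMO of partner B at B3LYP-D3(BJ)/def2-SVP, 4.7 eV, is smaller than the gap from the HOMO of partner B to the LUMO of partner A at B3LYP-D3(BJ)/def2-SVP, 8.0 eV.

Which way does charge move? Partner A has given up 0.16 e of charge at the transition state, and partner B has taken up 0.16 e of charge at the transition state.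

Next I split the cost of reaching the saddle point into distortion and interaction. The 12.2 kcal/mol of electronic energy to distort partner A, the 11.2 kcal/mol of electronic energy to distort partner B and the electronic interaction energy of -13.8 kcal/mol between them add up to the barrier of 9.6 kcal/mol in electronic energy above the separated molecules at B3LYP-D3(BJ)/def2-SVP in the gas phase.

I look at the whole step from end to end. It comes with a reaction energy of -70.8 kcal/mol in electronic energy between the separate, relaxed molecules of the two sides at ωB97M-V/def2-TZVP//B3LYP-D3(BJ)/def2-SVP in the gas phase.

One question remains, the height of the barrier across the levels. With the saddle point and the minima on both sides kept as optimised at B3LYP-D3(BJ)/def2-SVP, the barrier in electronic energy above the separated molecules in the gas phase comes to 9.6 kcal/mol at B3LYP-D3(BJ)/def2-SVP, 9.4 kcal/mol at PBE0-D3(BJ)/def2-TZVP, 14.5 kcal/mol at ωB97X-D/def2-SVP, 16.8 kcal/mol at ωB97X-D/def2-TZVP and 16.5 kcal/mol at ωB97M-V/def2-TZVP. The blind forecast of 20.5 kcal/mol for the barrier in electronic energy above the separated molecules at ωB97M-V/def2-TZVP//B3LYP-D3(BJ)/def2-SVP in the gas phase proved 4.0 kcal/mol too high.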